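The bonds to settle in `CC/[C:8]([CH+][CH:5]=[CH2:4])=[CH:2]\C(F)(F)F>>CC[C:8]1=C[CH+:5][CH2:4][C@@H:2]1C(F)(F)F` are C4-C2, C4-C5 and C8-C2. The step drawn here, read from left to right, is a 4 pi electrocyclic ring closure of a pentadienyl cation.

Reactant first, as my notes always go: an open chain of five carbons, read from end to end as C4, C5, an unlabelled carbon, C8 and C2. C4 is a methylene end, double-bonded to C5, and C5 carries one hydrogen. The unlabelled carbon in the middle of the chain bears one hydrogen and, as drawn, the formal positive charge. C8 carries an ethyl group and has no hydrogen. Its double bond runs out to C2, which bears one hydrogen and a trifluoromethyl group, and the drawing gives that double bond a defined stereochemistry. The two chain ends are therefore C4 and C2, one a methylene end and the other the carbon with the trifluoromethyl group. The ethyl group stays on C8 and the trifluoromethyl group stays on C2 throughout.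

Now the changes. C4-C2 forms and joins the chain ends. C4-C5 drops to a single bond, and C8-C2 drops to a single bond as well. The product is a five-membered carbon ring closed by C4-C2. In it, C4 is a ring methylene, C2 is a stereocentre with a drawn configuration, C8 has a double bond to the formerly central carbon, and C5 holds the formal positive charge. Reactant and product are isomers, each with one positive charge.

Barriers from the reactant at its lowest located minimum, in electronic energy, in the gas phase, on geometries optimised at B3LYP-D3(BJ)/def2-SVP. This step's barrier is 8.5 kcal/mol at B3LYP-D3(BJ)/def2-SVP and 8.9 kcal/mol at B3LYP-D3(BJ)/def2-TZVP: it moves by +0.4 kcal/mol. Eight of ten of the 87 steps of its class computed alike show a move between -0.8 kcal/mol and +0.4 kcal/mol, with a median of +0.1 kcal/mol: this step lies at the upper edge of that span. Between B3LYP-D3(BJ)/def2-SVP and B3LYP-D3(BJ)/def2-TZVP the class's median move is small, +0.1 kcal/mol: on a next step of this class computed alike it is the allowance that counts: 0.9 kcal/mol around the barrier at B3LYP-D3(BJ)/def2-SVP with the median added, as in eight of ten or more of these steps. This step's own sum, 8.6 kcal/mol, misses its barrier at B3LYP-D3(BJ)/def2-TZVP by 0.3 kcal/mol: within the allowance; with nothing added the two barriers lie 0.4 kcal/mol apart; this step is itself among the 87 steps counted.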